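In the reaction `CO[C:5]1=[C:2](C(F)(F)F)[CH2:3][N:6]=[N:7][CH2:4]1>>CO[C:5]([C:2](C(F)(F)F)=[CH2:3])=[CH2:4].[N:6]#[N:7]`, a methoxy group sits on C5 and a trifluoromethyl group on C2, the two carbons of the ring's carbon-carbon double bond, and each of these carbons has a methylene neighbour. The step drawn here, read from left to right, is a retro-Diels-Alder loss of dinitrogen from a 3,6-dihydropyridazine to a diene. The reactant is a neutral six-membered ring of four carbons and two nitrogens. Read round the ring, the atoms run C5, C2, C3, N6, N7, C4 and back to C5. C5 and C2 share the carbon-carbon double bond, and N6 and N7 share a nitrogen-nitrogen double bond. C3 and C4 are the two methylene carbons, each carrying two hydrogens and each standing between an alkene carbon and a nitrogen: C3 links C2 to N6, and C4 links C5 to N7. N6 and N7 carry no hydrogen and have ring neighbours alone. The ring is unsymmetrical as drawn: the neighbour of C3 bears the trifluoromethyl group, and the neighbour of C4 bears the methoxy group. Two bonds break, C3-N6 and C4-N7, the two carbon-nitrogen bonds of the ring. C3-C2 rises to a double bond, and C5-C4 rises to a double bond. C2-C5 drops to a single bond. N7-N6 rises to a triple bond. The bond from C5 to the methoxy oxygen and the bond from C2 to the trifluoromethyl carbon stand unchanged on both sides. New on the right is an open chain: the diene ends in two methylene carbons, C3 and C4, its inner carbons bear the methoxy and trifluoromethyl groups, and dinitrogen stands as a separate molecule. Both barriers count from the reactant at its lowest located minimum, at B3LYP-D3(BJ)/def2-SVP in the gas phase, with geometries and harmonic frequencies of that level; in this class one molecule passes through the saddle point. Vibrations keep half a quantum each even at absolute zero: the zero-point energy; its change on the way to the saddle point goes into the barrier. In electronic energy 10.4 kcal/mol, with zero-point energy 8.3 kcal/mol: this reaction's correction comes to -2.1 kcal/mol. In the 337 reactions counted for this class the median correction is -1.8 kcal/mol, four in five from -2.0 kcal/mol to -1.6 kcal/mol. For a further reaction of the class: its electronic barrier less 1.8 kcal/mol, margin 0.2 kcal/mol: enough in at least four of five counted reactions. Here: 8.6 kcal/mol with the median correction, 8.3 kcal/mol by the calculation: 0.3 kcal/mol apart, outside the margin.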